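`C[C:8]([C:5](=O)[CH:3](C(N)=O)[CH3:4])=[CH2:7]`

A: Start with the ring of atoms in which the bonds change: C7, C8, C5, C3, C4 and H4. At the saddle point these six reacting atoms form the ring.

B: Where do they sit in the reactant?

A: The reactant is `C[C:8]([C:5](=O)[CH:3](C(N)=O)[CH3:4])=[CH2:7]`. C5 is the ketone carbon. On one side it carries C8, which holds a methyl group and the methylene end C7. On the other side it carries C3, which bears the amide group and the methyl carbon C4, and H4 is one of the hydrogens on C4.

B: Then which bonds change?

A: H4-C4 breaks and C7-H4 forms, so the hydrogen crosses from one end of the chain to the other. C5-C3 breaks, and the molecule comes apart there.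

B: And the remaining bonds?

A: C3-C4 rises to a double bond, which leaves `C=CC(N)=O`. C8-C5 rises to a double bond, and C7-C8 drops to a single bond, which leaves `CC(C)=C=O`.

B: One molecule becomes two, with one hydrogen moved. How high is the barrier, and how far does the number depend on the level named with it?

A: The convention comes before any number: barriers are counted from the minimum at the reactant end of the path; unless something else is named they are given in electronic energy, in the gas phase, at B3LYP-D3(BJ)/def2-SVP. The other levels are single points on the structures optimised there.

B: Go through the levels one by one, then.

A: For this saddle point, the barrier in electronic energy above the minimum at the reactant end of the path in the gas phase, always with the saddle point and the minima on both sides as optimised at B3LYP-D3(BJ)/def2-SVP, comes to 58.9 kcal/mol at B3LYP-D3(BJ)/def2-SVP, 59.2 kcal/mol at B3LYP/def2-SVP, 64.4 kcal/mol at M06-2X/def2-TZVP and 66.0 kcal/mol at ωB97M-V/def2-TZVP.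

B: What about the energy of the reaction itself?

A: At the geometry's own level the calculation finds a reaction energy in electronic energy between the minima at the two ends of the path at B3LYP-D3(BJ)/def2-SVP in the gas phase that comes to 27.0 kcal/mol. With the dispersion term left out there is a reaction energy in electronic energy between the minima at the two ends of the path at B3LYP/def2-SVP//B3LYP-D3(BJ)/def2-SVP in the gas phase that comes to 24.5 kcal/mol. Next stands a reaction energy in electronic energy between the minima at the two ends of the path at M06-2X/def2-TZVP//B3LYP-D3(BJ)/def2-SVP in the gas phase that comes to 26.5 kcal/mol. Then comes a reaction energy in electronic energy between the minima at the two ends of the path at ωB97M-V/def2-TZVP//B3LYP-D3(BJ)/def2-SVP in the gas phase that comes to 27.2 kcal/mol.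

B: Now the shifts of the barrier against the geometry's own level, in the same order. What does the dispersion term do?

A: At B3LYP-D3(BJ)/def2-SVP, in electronic energy, the D3(BJ) dispersion term moves the barrier, counted from the minimum at the reactant end of the path, by 0.3 kcal/mol, which counts as about the same.

B: And the two remaining levels?

A: In electronic energy in the gas phase, the change from B3LYP-D3(BJ)/def2-SVP to M06-2X/def2-TZVP//B3LYP-D3(BJ)/def2-SVP raises the barrier, counted from the minimum at the reactant end of the path, by 5.5 kcal/mol. As for the other, in electronic energy in the gas phase, the change from B3LYP-D3(BJ)/def2-SVP to ωB97M-V/def2-TZVP//B3LYP-D3(BJ)/def2-SVP raises the barrier, counted from the minimum at the reactant end of the path, by 7.2 kcal/mol.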